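Question: which bonds change, and between which atoms, in the step `CC(=O)c1ccc([SiH2:7][CH2:5]/[CH:6]=[CH:8]/C)cc1>>CC(=O)c1ccc([SiH2:7][C@@H:8](C)[CH:6]=[CH2:5])cc1`, and how high is its barrier?

Si7 bears two hydrogens, a benzene ring and the methylene carbon C5; on the ring an acetyl group stands para to silicon. C5 is joined to C6, C6 is joined by a double bond to C8, and C8 carries a methyl group and one hydrogen.

The step drawn here, read from left to right, is a 1,3-silyl shift of an allylsilane.

The three carbons C5, C6 and C8 form the allyl unit, and silicon stands on C5 in the reactant. C5 bears two hydrogens and C6 bears one. The double bond is drawn trans, with C5 and the methyl group on opposite sides of it. The reactant has no stereocentre.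

The Si7-C5 bond breaks and the Si7-C8 bond forms. The C5-C6 bond rises to a double bond, and the C6-C8 bond drops to a single bond. Silicon keeps its two hydrogens and its bond to the benzene ring. The ring, the acetyl group and the methyl group are drawn unchanged on both sides of the arrow, and each hydrogen stays on the atom that bears it, so reactant and product are isomers.

What is new in `[CH2:5]=[CH:6][C@H:8](C)[SiH2:7]c1ccc(C(C)=O)cc1` is at C8: it now bears silicon, the methyl group, one hydrogen and a vinyl group, four different substituents, and is a stereocentre, drawn with one defined configuration. C5 is now a terminal methylene carbon in that vinyl group.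

Gas phase, electronic energies, barriers from the reactant at its lowest located minimum; the geometries come from B3LYP-D3(BJ)/def2-SVP.

From B3LYP-D3(BJ)/def2-SVP to B3LYP-D3(BJ)/def2-TZVP this step's barrier goes from 48.8 kcal/mol to 47.5 kcal/mol: by -1.3 kcal/mol.

That move has a median of -1.3 kcal/mol in its class (138 steps computed alike) and runs from -1.6 kcal/mol to -0.9 kcal/mol in eight of ten: this step lies inside that span.

What to allow for on a next step of this class computed alike: 0.4 kcal/mol around the barrier at B3LYP-D3(BJ)/def2-SVP with the class's median added, as in eight of ten or more of these steps.

For this step the sum is 47.5 kcal/mol and the barrier at B3LYP-D3(BJ)/def2-TZVP 47.5 kcal/mol: 0.0 kcal/mol apart, within the allowance; taken as it is, the barrier at B3LYP-D3(BJ)/def2-SVP misses that at B3LYP-D3(BJ)/def2-TZVP by 1.3 kcal/mol; this step is one of the 138 steps counted.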